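`CC(=O)[N-:8]/[N+:6](C)=[N:4]/C.CC[C:7]#[CH:2]>>CC[C:7]1=[CH:2][N:4](C)[N:6](C)[N:8]1C(C)=O`

`C/[N:4]=[N+:6](\C)[N-:8]C(=O)C(F)(F)F.CC[C:7]#[CH:2]>>CC[C:7]1=[CH:2][N:4](C)[N:6](C)[N:8]1C(=O)C(F)(F)F`

As drawn, from left to right, either reaction is a 1,3-dipolar cycloaddition of an azimine to an alkyne.

One group separates the two reactions: the acetyl member has an acetyl group on N8, and the trifluoroacetyl member has a trifluoroacetyl group on N8, with three fluorine atoms in the places of the three hydrogen atoms of the acetyl methyl group. Everything else in the two drawings is the same. The azimine is a chain of three nitrogen atoms, N4, N6 and N8. N4 carries a methyl group and is joined to N6 by a double bond. N6 carries a methyl group and a formal positive charge. N8 carries a formal negative charge and is bonded to the carbonyl carbon of the varied group. The partner is a terminal alkyne: C2 bears a hydrogen atom, C7 bears an ethyl group, and a triple bond joins the two. In both reactions, N4-C2 forms and N8-C7 forms. N4-N6 drops to a single bond, and C2-C7 is a double bond in the product. The varied group therefore sits directly on a reacting atom, N8, which gains a bond to C7. Each product is a neutral five-membered ring of N4, N6, N8, C7 and C2: `CCC1=CN(C)N(C)N1C(C)=O` for the acetyl member and `CCC1=CN(C)N(C)N1C(=O)C(F)(F)F` for the trifluoroacetyl member.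

The two barriers have one kind of zero: the separated molecules; which barrier is the lower is said only for gaps over 1.0 kcal/mol; electronic energy and the gas phase hold for every barrier here; the geometries come from B3LYP-D3(BJ)/def2-SVP for both levels.

The acetyl member comes to a barrier of 12.1 kcal/mol at M06-2X/def2-TZVP, the trifluoroacetyl member to one of 13.7 kcal/mol; the gap is 1.6 kcal/mol, and the lower barrier is the acetyl member's.

At ωB97M-V/def2-TZVP the barrier is 10.9 kcal/mol for the acetyl member and 12.1 kcal/mol for the trifluoroacetyl member: the two lie 1.2 kcal/mol apart, and the acetyl member has the lower barrier.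

Between M06-2X/def2-TZVP and ωB97M-V/def2-TZVP the two barriers move by -1.2 kcal/mol (the acetyl member) and -1.6 kcal/mol (the trifluoroacetyl member); the gap, the trifluoroacetyl member's barrier less the acetyl member's, goes from +1.6 kcal/mol to +1.2 kcal/mol: a move of 0.4 kcal/mol.

Over 570 counted pairs, made of 377 reactions of this class, a barrier's move has a median size of 1.0 kcal/mol, a gap's move one of 0.4 kcal/mol, and eight of ten gaps move by no more than 0.8 kcal/mol; of the 402 pairs whose gap is called at M06-2X/def2-TZVP, the order is kept at ωB97M-V/def2-TZVP by 358, turned round by none and too close to call for 44; this pair is one of those counted.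

For a further pair of this class, the gap at ωB97M-V/def2-TZVP is estimated as the gap at M06-2X/def2-TZVP, plus or minus 0.8 kcal/mol in eight cases of ten; the barriers themselves move at least twice as far: 1.0 kcal/mol in the median against 0.4 kcal/mol; how true either level is lies outside these numbers.

This pair's gap moves by 0.4 kcal/mol, within the 0.8 kcal/mol that eight of ten keep; the acetyl member has the lower barrier at M06-2X/def2-TZVP and at ωB97M-V/def2-TZVP alike: the order holds.

How often such an estimate holds was counted on some computed cases of the class; for further cases it may hold less often.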